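What can be said before any energy is known? The drawings settle a good deal. The 4-acetylphenyl member is `CC(=O)c1ccc([CH2:3][CH2:7][S@:2](C)=[O:8])cc1>>CC(=O)c1ccc([CH:3]=[CH2:7])cc1.C[S:2][OH:8]`, and the formyl member is `C[S@@:2](=[O:8])[CH2:7][CH2:3]C=O>>C[S:2][OH:8].O=C[CH:3]=[CH2:7]`. In each, H3-O8 forms, H3-C3 and C7-S2 break, C3-C7 rises to a double bond, and S2-O8 drops to a single bond. The one change sits on C3, an atom that loses a bond. C3 carries a 4-acetylphenyl ring in one member and a formyl group in the other. In the formyl member the carbonyl carbon is joined directly to C3. In the other member the acetyl group stands para on the ring, with the ring between it and C3.

What would one expect from that alone? The forecaster reasoned that anything stabilising negative charge on C3 and the new double bond would lower the barrier. It thought that the ring of the 4-acetylphenyl member would spread that charge, with the pull of the acetyl group diluted over several bonds. It reasoned that a carbonyl directly on C3 should be a far stronger acidifier, with the charge delocalised straight onto its oxygen. The forecaster expected the benzylic stabilisation from the aryl group to narrow the gap without closing it, and it concluded that the formyl member should have the lower barrier.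

Unless something else is named, an energy here is an electronic energy at ωB97M-V/def2-TZVP on geometries from B3LYP-D3(BJ)/def2-SVP in the gas phase and a barrier is counted from the reactant at its lowest located minimum. The blind forecast that the formyl member would have the lower barrier holds: the barrier in electronic energy above the reactant at its lowest located minimum at ωB97M-V/def2-TZVP//B3LYP-D3(BJ)/def2-SVP in the gas phase for the 4-acetylphenyl member, 33.7 kcal/mol, is higher than that for the formyl member, 22.2 kcal/mol. Concerning the gap, the blind forecast of 2.5 kcal/mol for the gap by which the formyl member would lie below the other, both barriers taken in electronic energy above the reactant at its lowest located minimum at ωB97M-V/def2-TZVP//B3LYP-D3(BJ)/def2-SVP in the gas phase, came out 9.0 kcal/mol too small. Stated as a difference, the barrier in electronic energy above the reactant at its lowest located minimum at ωB97M-V/def2-TZVP//B3LYP-D3(BJ)/def2-SVP in the gas phase of the 4-acetylphenyl member lies 11.5 kcal/mol above that of the formyl member. And with the energies of the geometry optimisation itself? The barrier in electronic energy above the reactant at its lowest located minimum at B3LYP-D3(BJ)/def2-SVP in the gas phase for the formyl member, 13.7 kcal/mol, is lower than that for the 4-acetylphenyl member, 22.8 kcal/mol.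

What do the transition states look like, bond by bond? Charges are IAO charges and bond orders are Wiberg bond orders in the IAO basis, at B3LYP-D3(BJ)/def2-SVP. The group sits on C3. The next bond to ask about is H3-C3, with H3-O8 beside it. How far has each of the two come? At the transition state of the 4-acetylphenyl member, H3-C3 and H3-O8 are about equally far along, and at the transition state of the formyl member, H3-C3 and H3-O8 are about equally far along. How does C7-S2 stand against them in the formyl member? At the transition state of the formyl member, H3-C3 is further along than C7-S2, and at the transition state of the formyl member, H3-O8 is further along than C7-S2.

How evenly do the bonds change in each member? The synchronicity at the transition state of the 4-acetylphenyl member, 0.91, is larger than that at the transition state of the formyl member, 0.74. And the overall progress? The two members are about the same in the mean share of their change in bond order that the three forming and breaking bonds have made, the charge on H3, the charge on C7 and the charge on O8, all at the transition state. Where on the path do the two saddle points stand? The transition state is central in both members. Where does the step end? The reaction energy in electronic energy between the separate, relaxed molecules of the two sides at ωB97M-V/def2-TZVP//B3LYP-D3(BJ)/def2-SVP in the gas phase for the formyl member, 17.4 kcal/mol, and that for the 4-acetylphenyl member, 18.3 kcal/mol, are about the same.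

That leaves the atoms themselves. What sits on C3, the atom that carries the group? The charge on C3 at the transition state of the formyl member, -0.38 e, is more negative than that at the transition state of the 4-acetylphenyl member, -0.30 e. And on S2, at the other end of the reacting atoms? The charge on S2 at the transition state of the 4-acetylphenyl member, 0.70 e, is more negative than that at the transition state of the formyl member, 0.81 e. Does the charge on S2 go along with the barrier in this pair?

In this pair the lower barrier in electronic energy above the reactant at its lowest located minimum at ωB97M-V/def2-TZVP//B3LYP-D3(BJ)/def2-SVP in the gas phase goes with the more positive charge on S2 at the transition state.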